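Notes for later. Methoxy member: `C=CC[N+:1](=[CH2:7])[O-:3].CO/[CH:5]=[CH:6]/C>>C=CC[N:1]1[CH2:7][C@H:6](C)[C@@H:5](OC)[O:3]1`. Methyl member: `C=CC[N+:1](=[CH2:7])[O-:3].C/[CH:6]=[CH:5]/C>>C=CC[N:1]1[CH2:7][C@@H:6](C)[C@H:5](C)[O:3]1`.

Taken from left to right as drawn, the one reaction is a 1,3-dipolar cycloaddition of a nitrone to an alkene and so is the other.

In both, the left-hand side holds the same nitrone, `C=CC[N+:1](=[CH2:7])[O-:3]`: N1 carries a positive formal charge, O3 a negative one, and N1 is double-bonded to the methylene carbon C7. Its partner is an alkene with a double bond between C5 and C6 and a methyl group on C6. The right-hand side of each is one molecule with no formal charges and a five-membered ring running N1, C7, C6, C5, O3: `C=CC[N:1]1[CH2:7][C@H:6](C)[C@@H:5](OC)[O:3]1` for the methoxy member, `C=CC[N:1]1[CH2:7][C@@H:6](C)[C@H:5](C)[O:3]1` for the methyl member. The new bonds are the same pair in both reactions: C7-C6 forms and O3-C5 forms. C7-N1 drops to a single bond, and so does C6-C5. The one group that differs sits on C5. The methoxy member has a methoxy group there, with the alkene `C/[CH:6]=[CH:5]/OC`; the methyl member has a methyl group there, with the alkene `C/[CH:6]=[CH:5]/C`. On each side of each reaction that group is bonded directly to C5, an atom whose bonds change: on the left it stands on a carbon of the double bond, on the right on the ring carbon bonded to O3.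

For both members the reaction energy is taken between the separate, relaxed molecules of the two sides, right-hand side less left-hand side; the same structures, those optimised at B3LYP-D3(BJ)/def2-SVP, are used at both levels; lower means more negative or less positive, and a lower member is named only where the two differ by more than 1.0 kcal/mol; the reaction energies compared are electronic ones, for the gas phase. At M06-2X/def2-TZVP the reaction energy of the methoxy member is -38.9 kcal/mol and that of the methyl member -34.2 kcal/mol: the methoxy member is lower in reaction energy by 4.7 kcal/mol. At ωB97M-V/def2-TZVP the methoxy member shows a reaction energy of -40.9 kcal/mol, the methyl member one of -35.6 kcal/mol: a difference of 5.3 kcal/mol, and the methoxy member lies lower. The methyl member's reaction energy less the methoxy member's equals the energy of an exchange on paper, in which the methyl member's reaction runs forwards and the methoxy member's backwards. Putting ωB97M-V/def2-TZVP in place of M06-2X/def2-TZVP shifts the methoxy member's reaction energy by -2.0 kcal/mol and the methyl member's by -1.4 kcal/mol; the difference reads +4.7 kcal/mol at M06-2X/def2-TZVP and +5.3 kcal/mol at ωB97M-V/def2-TZVP and so changes by 0.6 kcal/mol. For 278 pairs from 342 reactions of the class, by size, reaction energies shift by 1.5 kcal/mol in the median and differences change by 0.4 kcal/mol; eight in ten differences change by no more than 0.6 kcal/mol; a lower member is named at M06-2X/def2-TZVP in 182 pairs; at ωB97M-V/def2-TZVP that member stays lower in 168, gives way in none, and the call is too close in 14; this pair was itself counted. On a further pair from this class, take the difference as it stands at M06-2X/def2-TZVP and use that value at ωB97M-V/def2-TZVP: eight pairs out of ten stay within 0.6 kcal/mol; the lower member stays the lower in 168 of 182 pairs that can be ranked; the 0.4 kcal/mol of a difference compares with 1.5 kcal/mol for a reaction energy on its own: at least double; whether either level is right in itself, these counts do not say. Held against that rule, this pair's difference changes by 0.6 kcal/mol, within the rule's 0.6 kcal/mol; and the methoxy member keeps the lower reaction energy from M06-2X/def2-TZVP to ωB97M-V/def2-TZVP.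

How often such an estimate holds was counted on some computed cases of the class; for further cases it may hold less often.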